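`N#CC[N:3]=[N+:6]=[N-:8].C[C:4]#[C:9]c1ccccc1Cl`

Start with the bonds. Two bonds form: N3-C4 and N8-C9. In the drawing none breaks. Here is the whole reaction: `N#CC[N:3]=[N+:6]=[N-:8].C[C:4]#[C:9]c1ccccc1Cl>>C[c:4]1[n:3](CC#N)[n:6][n:8][c:9]1-c1ccccc1Cl`.

Now the partners, one at a time. The azide is `N#CC[N:3]=[N+:6]=[N-:8]`. N3 carries the methylene with the cyano group. N6 stands in the middle with the formal plus charge, and N8 stands at the end with the formal minus charge. The alkyne is `C[C:4]#[C:9]c1ccccc1Cl`. C4 bears the methyl group. C9 bears the chlorophenyl ring, with its chlorine on the ring carbon next to the point of attachment. The product is `C[c:4]1[c:9](-c2ccccc2Cl)[n:8][n:6][n:3]1CC#N`. Its new ring has five members: three nitrogens and two carbons. I read the connections off that drawing: N3 ends up bonded to C4, and N8 ends up bonded to C9. C4-C9 is a triple bond in the alkyne and a ring bond in the product. N6-N8 is a ring bond there as well. That gives me the map of the atoms, and I keep to it.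

As drawn, from left to right, this step is a 1,3-dipolar cycloaddition of an azide to an alkyne.

I fix my terms now. Unless the sentence names something else, read every energy as electronic energy at B3LYP-D3(BJ)/def2-SVP in the gas phase and every barrier as measured from the complex of the two partners. By bond order is meant the Wiberg bond order in the IAO basis, by charge the IAO charge.

I walk the path from the reactant end. I watch two pairs of atoms, N3 with C4 and N8 with C9. At 3% of the stretch of the path in which the bonds change, the electronic energy at B3LYP-D3(BJ)/def2-SVP in the gas phase is 15.5 kcal/mol above the complex of the two partners, with N3-C4 at 2.44 Å (bond order 0.08), N8-C9 at 2.54 Å (0.07).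

Where does the transition state lie? The transition state comes at 29% of the stretch of the path in which the bonds change. Judged by how far the bond changes have come at the transition state, 22% on average (under 40% early, over 60% late), the transition state is early; the per cent of the stretch says where it lies on the way, which is another measure.

How high is the barrier? The calculation finds a barrier that comes to 21.5 kcal/mol above the complex of the two partners, in electronic energy at B3LYP-D3(BJ)/def2-SVP in the gas phase. Right beside it stands a barrier that comes to 24.9 kcal/mol above the complex of the two partners, in electronic energy at ωB97M-V/def2-TZVP//B3LYP-D3(BJ)/def2-SVP in the gas phase.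

Do N3-C4 and N8-C9 change together or one after the other? Along the path N3-C4 and N8-C9 change together. The path has a single stage.

And how far has each new bond come at the transition state? N3-C4 and N8-C9 are about equally far along at the transition state.

By what point of the stretch has each made half of its change? N3-C4 has made half of its change by 53% of the stretch of the path in which the bonds change, and N8-C9 has made half of its change by 56% of that stretch.

Beyond the barrier I read the same two pairs of atoms again, N3 with C4 and N8 with C9. At 76% of the stretch of the path in which the bonds change, the electronic energy at B3LYP-D3(BJ)/def2-SVP in the gas phase is 18.0 kcal/mol below the complex of the two partners, with N3-C4 at 1.64 Å (bond order 0.92), N8-C9 at 1.68 Å (0.93).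

The path goes on beyond the point at 76% of that stretch: the energy there is still 45.6 kcal/mol above the minimum at the product end of the path. The step comes with a reaction energy of -63.6 kcal/mol between the minima at the two ends of the path, in electronic energy at B3LYP-D3(BJ)/def2-SVP in the gas phase.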